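`CC(=O)O[CH2:6][CH2:8][Se@:3](C)=[O:4]`

The bonds change within a ring of five atoms at the saddle point: Se3, O4, H6, C6 and C8. In the reactant `CC(=O)O[CH2:6][CH2:8][Se@:3](C)=[O:4]` the selenium Se3 carries the oxygen O4 and a methyl group and is bonded to the methylene carbon C8. Next to C8 stands C6, which bears the acetate oxygen and the hydrogen H6.

What must happen to reach `[CH2:8]=[CH:6]OC(C)=O` and `C[Se:3][OH:4]`? H6-O4 forms, H6-C6 breaks and C8-Se3 breaks. C6-C8 rises to a double bond, and Se3-O4 drops to a single bond. The whole step is `CC(=O)O[CH2:6][CH2:8][Se@:3](C)=[O:4]>>CC(=O)O[CH:6]=[CH2:8].C[Se:3][OH:4]`.

On which structures do the energies stand? The saddle point and the minima on both sides of it were optimised at B3LYP-D3(BJ)/def2-SVP, and every other level named below is a single point on those structures. For the energies, the level is B3LYP-D3(BJ)/def2-SVP in the gas phase and the energies are given in electronic energy, unless something else is named; a barrier is counted from the reactant at its lowest located minimum.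

How high is the barrier at the level of the geometries? The calculation finds a barrier of 22.3 kcal/mol in electronic energy above the reactant at its lowest located minimum at B3LYP-D3(BJ)/def2-SVP in the gas phase.

What does the same hybrid with the other basis set and without the added correction term give? Here the result is a barrier of 24.5 kcal/mol in electronic energy above the reactant at its lowest located minimum at B3LYP/6-31G(d)//B3LYP-D3(BJ)/def2-SVP in the gas phase.

What of the four levels with the triple-zeta basis set? The single points yield a barrier of 27.0 kcal/mol in electronic energy above the reactant at its lowest located minimum at PBE0-D3(BJ)/def2-TZVP//B3LYP-D3(BJ)/def2-SVP in the gas phase. Next stands a barrier of 31.1 kcal/mol in electronic energy above the reactant at its lowest located minimum at M06-2X/def2-TZVP//B3LYP-D3(BJ)/def2-SVP in the gas phase. Then come a barrier of 31.2 kcal/mol in electronic energy above the reactant at its lowest located minimum at ωB97X-D/def2-TZVP//B3LYP-D3(BJ)/def2-SVP in the gas phase and a barrier of 31.5 kcal/mol in electronic energy above the reactant at its lowest located minimum at ωB97M-V/def2-TZVP//B3LYP-D3(BJ)/def2-SVP in the gas phase.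

Where do the products lie against the reactant? The optimisation level has a reaction energy of 3.1 kcal/mol in electronic energy between the separate, relaxed molecules of the two sides at B3LYP-D3(BJ)/def2-SVP in the gas phase, and its relative has a reaction energy of -1.4 kcal/mol in electronic energy between the separate, relaxed molecules of the two sides at B3LYP/6-31G(d)//B3LYP-D3(BJ)/def2-SVP in the gas phase. In the same order as above, the remaining levels bring a reaction energy of 6.8 kcal/mol in electronic energy between the separate, relaxed molecules of the two sides at PBE0-D3(BJ)/def2-TZVP//B3LYP-D3(BJ)/def2-SVP in the gas phase and a reaction energy of 2.2 kcal/mol in electronic energy between the separate, relaxed molecules of the two sides at M06-2X/def2-TZVP//B3LYP-D3(BJ)/def2-SVP in the gas phase. The last pair is a reaction energy of 3.5 kcal/mol in electronic energy between the separate, relaxed molecules of the two sides at ωB97X-D/def2-TZVP//B3LYP-D3(BJ)/def2-SVP in the gas phase and a reaction energy of 2.7 kcal/mol in electronic energy between the separate, relaxed molecules of the two sides at ωB97M-V/def2-TZVP//B3LYP-D3(BJ)/def2-SVP in the gas phase.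

How does each barrier stand against that of the geometries' own level? Set against B3LYP-D3(BJ)/def2-SVP, B3LYP/6-31G(d)//B3LYP-D3(BJ)/def2-SVP raises the barrier, counted from the reactant at its lowest located minimum, by 2.3 kcal/mol, both in electronic energy in the gas phase. Set against B3LYP-D3(BJ)/def2-SVP, PBE0-D3(BJ)/def2-TZVP//B3LYP-D3(BJ)/def2-SVP raises the barrier, counted from the reactant at its lowest located minimum, by 4.7 kcal/mol, both in electronic energy in the gas phase. Set against B3LYP-D3(BJ)/def2-SVP, M06-2X/def2-TZVP//B3LYP-D3(BJ)/def2-SVP raises the barrier, counted from the reactant at its lowest located minimum, by 8.8 kcal/mol, both in electronic energy in the gas phase. Set against B3LYP-D3(BJ)/def2-SVP, ωB97X-D/def2-TZVP//B3LYP-D3(BJ)/def2-SVP raises the barrier, counted from the reactant at its lowest located minimum, by 8.9 kcal/mol, both in electronic energy in the gas phase. Set against B3LYP-D3(BJ)/def2-SVP, ωB97M-V/def2-TZVP//B3LYP-D3(BJ)/def2-SVP raises the barrier, counted from the reactant at its lowest located minimum, by 9.3 kcal/mol, both in electronic energy in the gas phase.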